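`c1coc(C[S:8][O:1][CH2:5][C:3]#[CH:6])n1`

A ring of five atoms, S8, O1, C5, C3 and C6, carries the bond changes in `c1coc(C[S:8][O:1][CH2:5][C:3]#[CH:6])n1>>c1coc(C[S@:8]([CH:6]=[C:3]=[CH2:5])=[O:1])n1`. In the reactant the chain runs from S8 through O1 and the methylene carbon C5 to C3, which is joined by a triple bond to the terminal carbon C6. S8 also bears the methylene group that links it to the ring of carbon, oxygen and nitrogen, and that part of the molecule is drawn alike on both sides. C6-S8 forms and C5-O1 breaks. C3-C5 rises to a double bond, O1-S8 rises to a double bond, and C6-C3 is drawn triple on the left and double on the right. The step drawn here, read from left to right, is a [2,3]-sigmatropic rearrangement of a propargylic sulfenate to an allenyl sulfoxide.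

How high is the saddle point between these two structures, and which of the several numbers that can be quoted for it is meant by its barrier? What becomes of that number as the kind of energy changes, and what becomes of it when the count starts elsewhere?

Unless something else is named, an energy here is an electronic energy at ωB97M-V/def2-TZVP on geometries from B3LYP-D3(BJ)/def2-SVP in the gas phase, and a barrier is counted from the reactant at its lowest located minimum. For this rearrangement the calculation finds a barrier of 22.2 kcal/mol in electronic energy above the reactant at its lowest located minimum at ωB97M-V/def2-TZVP//B3LYP-D3(BJ)/def2-SVP in the gas phase. With zero-point energy included, the step has a barrier of 20.8 kcal/mol in electronic energy with zero-point energy above the reactant at its lowest located minimum at ωB97M-V/def2-TZVP//B3LYP-D3(BJ)/def2-SVP in the gas phase. The enthalpy of activation is the difference in enthalpy between the transition state and the reactant. Here the climb comes out as a barrier of 20.3 kcal/mol in enthalpy above the reactant at its lowest located minimum at ωB97M-V/def2-TZVP//B3LYP-D3(BJ)/def2-SVP in the gas phase. Going from electronic energy to enthalpy at B3LYP-D3(BJ)/def2-SVP in the gas phase lowers the barrier, counted from the reactant at its lowest located minimum, by 1.9 kcal/mol. Free energy enters next, with a barrier of 22.7 kcal/mol in free energy (harmonic, 1 atm) above the reactant at its lowest located minimum at ωB97M-V/def2-TZVP//B3LYP-D3(BJ)/def2-SVP in the gas phase. Going from electronic energy to free energy (harmonic, 1 atm) at B3LYP-D3(BJ)/def2-SVP in the gas phase moves the barrier, counted from the reactant at its lowest located minimum, by 0.5 kcal/mol, which counts as about the same. A separate treatment of the low modes brings a barrier of 21.8 kcal/mol in free energy (low modes after Grimme, 1 atm) above the reactant at its lowest located minimum at ωB97M-V/def2-TZVP//B3LYP-D3(BJ)/def2-SVP in the gas phase. The standard state comes at the end of this series: the harmonic treatment stands at a barrier of 22.7 kcal/mol in free energy (harmonic, 1 M) above the reactant at its lowest located minimum at ωB97M-V/def2-TZVP//B3LYP-D3(BJ)/def2-SVP in the gas phase, and the treatment of the low modes stands at a barrier of 21.8 kcal/mol in free energy (low modes after Grimme, 1 M) above the reactant at its lowest located minimum at ωB97M-V/def2-TZVP//B3LYP-D3(BJ)/def2-SVP in the gas phase.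

From where is the barrier counted? A single molecule reacts, and two zeros stand open: the one named above and the minimum at the end of the path. Counted that second way, the step has a barrier of 22.2 kcal/mol in electronic energy above the minimum at the reactant end of the path at ωB97M-V/def2-TZVP//B3LYP-D3(BJ)/def2-SVP in the gas phase.

Where does the step lead? The path shows a 3.7 kcal/mol reaction energy in electronic energy between the minima at the two ends of the path at B3LYP-D3(BJ)/def2-SVP in the gas phase. The step has a -4.0 kcal/mol reaction energy in electronic energy between the minima at the two ends of the path at ωB97M-V/def2-TZVP//B3LYP-D3(BJ)/def2-SVP in the gas phase.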